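`CO[C:7]1=[N:6][C@H:3](C2OCCO2)[CH2:8]1>>CO[C:7](/[N:6]=[CH:3]/C1OCCO1)=[CH2:8]`

`CO[C:7]1=[N:6][C@H:3](c2ccco2)[CH2:8]1>>CO[C:7](/[N:6]=[CH:3]/c1ccco1)=[CH2:8]`

Each of the two reactions drawn here, read from left to right, is a four-electron ring opening of a 1-azetine.

Common to the 1,3-dioxolan-2-yl member and the 2-furyl member is the skeleton of the reactant: a four-membered ring of one nitrogen and three carbon atoms, with a methoxy group on the ring carbon that carries the carbon-nitrogen double bond. Around the ring, C7 bears the methoxy group and is double-bonded to N6, N6 is bonded to C3, C3 to the methylene carbon C8, and C8 back to C7. In both reactions the one bond drawn as breaking is C8-C3, and the ring opens there. In the same step, C8-C7 rises to a double bond, N6-C3 rises to a double bond, and C7-N6 drops to a single bond. Each product is an open chain in which a terminal methylene C8 is double-bonded to C7, C7 holds the methoxy group and a single bond to N6, and N6 is double-bonded to C3. The group that differs stands directly on C3, an atom of the breaking C8-C3 bond, and stays there in the product. In the 1,3-dioxolan-2-yl member it is a saturated five-membered ring with two oxygen atoms, attached through the carbon between them. In the 2-furyl member it is a furan ring, attached through a carbon next to its oxygen atom.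

Two barriers that lie 1.0 kcal/mol or less apart count as too close to call; both media are asked on one set of geometries, optimised in the gas phase; electronic energy and the level B3LYP-D3(BJ)/def2-SVP hold for every barrier here; the two barriers have one kind of zero: the reactant at its lowest located minimum. The 1,3-dioxolan-2-yl member comes to a barrier of 38.1 kcal/mol in the gas phase, the 2-furyl member to one of 27.4 kcal/mol; the gap is 10.7 kcal/mol, and the lower barrier is the 2-furyl member's. The 1,3-dioxolan-2-yl member's barrier stands at 38.0 kcal/mol and the 2-furyl member's at 28.0 kcal/mol in a conductor-like polarizable continuum model of acetonitrile; the gap is 10.0 kcal/mol, and the lower barrier is the 2-furyl member's. The 1,3-dioxolan-2-yl member's barrier moves by -0.1 kcal/mol from the gas phase to the conductor-like model of acetonitrile, the 2-furyl member's by +0.6 kcal/mol; the 2-furyl member's barrier less the 1,3-dioxolan-2-yl member's makes a gap of -10.7 kcal/mol before the change and of -10.0 kcal/mol after, a move of 0.7 kcal/mol. Across 399 counted pairs of 336 reactions in this class, by size, the median move is 0.4 kcal/mol for a barrier and 0.4 kcal/mol for a gap, and eight gaps of ten move by 0.9 kcal/mol or less; of the 266 pairs whose gap is called in the gas phase, the order is kept in the conductor-like model of acetonitrile by 248, turned round by none and too close to call for 18; this pair is among those counted. With a further pair of the class in view, the gap in the conductor-like model of acetonitrile is estimated as the gap in the gas phase, plus or minus 0.9 kcal/mol in eight cases of ten; a single barrier moves no further here than a gap: 0.4 kcal/mol in the median against 0.4 kcal/mol; none of these numbers says how accurate the continuum model is. Worked on this pair: a move of 0.7 kcal/mol, within the 0.9 kcal/mol that eight of ten keep; and the order stands: the lower barrier is the 2-furyl member's in the gas phase and in the conductor-like model of acetonitrile.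

How often such an estimate holds was counted on some computed cases of the class; for further cases it may hold less often.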